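Take the reaction as drawn: `C=[CH:5][C:9](N)=O.C/[CH:2]=[CH:3]\N>>C=[CH:5][C@H:3](N)[C@H:2](C)[C:9](N)=O`. What changes in this step is this: two carbon-carbon bonds form, a carbon-carbon bond breaks and a carbon-carbon double bond becomes a single bond; the class of this step holds steps that start from two molecules, taken from a public data set and computed anew, that share one pattern of such changes with it. The class takes in which changing bonds share an atom and leaves out all else in a structure; in size the members go up to 10 non-hydrogen atoms.

C3-C5 and C2-C9 are the bonds to make, C9-C5 is the bond to break, and C3-C2 drops to a single bond. One molecule, `C=[CH:5][C:9](N)=O`, is acrylamide: C5 is a vinyl carbon, doubly bonded to a terminal methylene carbon and singly bonded to the amide carbon C9, which carries the carbonyl oxygen and the amino group of the amide. The other molecule, `C/[CH:2]=[CH:3]\N`, is an enamine. Its double bond runs between C2 and C3, with a methyl group and a hydrogen on C2 and an amino group and a hydrogen on C3, the methyl and amino groups drawn cis. At the saddle point the reacting atoms C2, C3, C5 and C9 form a ring of four atoms. The product, `C=[CH:5][C@H:3](N)[C@H:2](C)[C:9](N)=O`, is an open chain with two new carbon-carbon single bonds: C3 now bears the amino group, a hydrogen and the vinyl group through C5, and C2 bears the methyl group, a hydrogen and the amide carbon C9. Both C2 and C3 are stereocentres as drawn.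

The two barriers told here count from the separated molecules; in this class two molecules meet at the saddle point; all at B3LYP-D3(BJ)/def2-SVP in the gas phase, the geometries and harmonic frequencies too. Vibrations keep half a quantum each even at absolute zero: the zero-point energy; its change on the way to the saddle point goes into the barrier. In electronic energy the barrier is 61.6 kcal/mol, with zero-point energy 62.8 kcal/mol: this step's correction comes to +1.2 kcal/mol. 186 of this class's steps give a median correction of +0.9 kcal/mol; their middle four fifths span +0.1 kcal/mol to +1.5 kcal/mol; the step told here lies inside that range. With 0.9 kcal/mol added, the electronic barrier met the barrier with zero-point energy within 0.8 kcal/mol in at least four of five counted steps; the same serves for a further step of the class. Applied here the rule yields 62.5 kcal/mol, the calculation 62.8 kcal/mol; that leaves 0.3 kcal/mol, which is inside the margin.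

How often such an estimate holds was counted on some computed cases of the class; for further cases it may hold less often.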